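In `CC[C:1](/[CH:6]=[N:3]/c1ccc(C(C)=O)cc1)=[N+:7]=[N-:2]>>CC[c:1]1[cH:6][n:3](-c2ccc(C(C)=O)cc2)[n:2][n:7]1`, an ethyl group sits on C1, the carbon that also carries the diazo unit of N7 and N2. Next to C1 stands C6, which bears one hydrogen and is doubly bonded to the imine nitrogen N3. N3 in turn carries a phenyl ring with an acetyl group at the para position.

The step drawn here, read from left to right, is a ring closure of an alpha-diazoimine to a 1,2,3-triazole.

As drawn, one bond forms: N3-N2, between the imine nitrogen and the terminal nitrogen of the diazo unit. The product has a five-membered ring made of C1, C6, N3, N2 and N7, with the ethyl group still on C1 and the aryl group still on N3.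

How high is the barrier to this step, and how far does that number differ from level to level? The saddle point and the minima on both sides were optimised at B3LYP-D3(BJ)/def2-SVP, and every other level in this text is a single point on those structures. The level is B3LYP-D3(BJ)/def2-SVP in the gas phase, the energies are given in electronic energy and a barrier is counted from the minimum at the reactant end of the path, unless something else is named. On those structures the step has a 7.0 kcal/mol barrier above the minimum at the reactant end of the path, in electronic energy at B3LYP-D3(BJ)/def2-SVP in the gas phase.

What do the other levels give for this saddle point? Two of them share one basis set. The first of the pair gives a 7.2 kcal/mol barrier above the minimum at the reactant end of the path, in electronic energy at B3LYP/6-31G(d)//B3LYP-D3(BJ)/def2-SVP in the gas phase. The second gives a 6.7 kcal/mol barrier above the minimum at the reactant end of the path, in electronic energy at B3LYP-D3(BJ)/6-31G(d)//B3LYP-D3(BJ)/def2-SVP in the gas phase. Next comes a level with another basis set, and the calculation yields an 8.3 kcal/mol barrier above the minimum at the reactant end of the path, in electronic energy at B3LYP-D3(BJ)/def2-TZVP//B3LYP-D3(BJ)/def2-SVP in the gas phase. Two further functionals stand on that same basis set. One of them yields an 11.3 kcal/mol barrier above the minimum at the reactant end of the path, in electronic energy at M06-2X/def2-TZVP//B3LYP-D3(BJ)/def2-SVP in the gas phase. The other yields a 9.8 kcal/mol barrier above the minimum at the reactant end of the path, in electronic energy at ωB97X-D/def2-TZVP//B3LYP-D3(BJ)/def2-SVP in the gas phase.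

What about the product end of the path, taken at the same levels in the same sequence? The level of the geometry has a reaction energy that comes to -19.7 kcal/mol between the minima at the two ends of the path, in electronic energy at B3LYP-D3(BJ)/def2-SVP in the gas phase. The shared basis set brings first a reaction energy that comes to -19.3 kcal/mol between the minima at the two ends of the path, in electronic energy at B3LYP/6-31G(d)//B3LYP-D3(BJ)/def2-SVP in the gas phase. Its partner level brings a reaction energy that comes to -20.1 kcal/mol between the minima at the two ends of the path, in electronic energy at B3LYP-D3(BJ)/6-31G(d)//B3LYP-D3(BJ)/def2-SVP in the gas phase. The next level has a reaction energy that comes to -17.1 kcal/mol between the minima at the two ends of the path, in electronic energy at B3LYP-D3(BJ)/def2-TZVP//B3LYP-D3(BJ)/def2-SVP in the gas phase. Then comes a reaction energy that comes to -22.3 kcal/mol between the minima at the two ends of the path, in electronic energy at M06-2X/def2-TZVP//B3LYP-D3(BJ)/def2-SVP in the gas phase. The last of the series has a reaction energy that comes to -23.4 kcal/mol between the minima at the two ends of the path, in electronic energy at ωB97X-D/def2-TZVP//B3LYP-D3(BJ)/def2-SVP in the gas phase.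

How large is each difference in the barrier, set against the level of the geometry? Start again with the two levels that share a basis set. From B3LYP-D3(BJ)/def2-SVP to B3LYP/6-31G(d)//B3LYP-D3(BJ)/def2-SVP the barrier, counted from the minimum at the reactant end of the path, moves by 0.2 kcal/mol: the two values count as about the same; both barriers are in electronic energy in the gas phase. For the partner level, from B3LYP-D3(BJ)/def2-SVP to B3LYP-D3(BJ)/6-31G(d)//B3LYP-D3(BJ)/def2-SVP the barrier, counted from the minimum at the reactant end of the path, moves by 0.3 kcal/mol: the two values count as about the same; both barriers are in electronic energy in the gas phase. The remaining three levels come in the same sequence as their barriers above. From B3LYP-D3(BJ)/def2-SVP to B3LYP-D3(BJ)/def2-TZVP//B3LYP-D3(BJ)/def2-SVP the barrier, counted from the minimum at the reactant end of the path, rises by 1.3 kcal/mol; both barriers are in electronic energy in the gas phase. Then, from B3LYP-D3(BJ)/def2-SVP to M06-2X/def2-TZVP//B3LYP-D3(BJ)/def2-SVP the barrier, counted from the minimum at the reactant end of the path, rises by 4.3 kcal/mol; both barriers are in electronic energy in the gas phase. And for the last level of the series, from B3LYP-D3(BJ)/def2-SVP to ωB97X-D/def2-TZVP//B3LYP-D3(BJ)/def2-SVP the barrier, counted from the minimum at the reactant end of the path, rises by 2.8 kcal/mol; both barriers are in electronic energy in the gas phase.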